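`COC[C:8]([CH:4]=[O:9])=[C:5](C)[CH3:2]`

The bonds to be made and broken are H2-O9 and H2-C2, and the reaction as drawn carries their atoms: `COC[C:8]([CH:4]=[O:9])=[C:5](C)[CH3:2]>>COC/[C:8](=[CH:4]/[OH:9])[C:5](C)=[CH2:2]`.

As drawn, from left to right, this step is a [1,5] sigmatropic shift of hydrogen from a methyl group, cis to the carbonyl group, to the oxygen of an enone or enal, giving a dienol.

The reactant `COC[C:8]([CH:4]=[O:9])=[C:5](C)[CH3:2]` is an enal. Its aldehyde carbon C4 carries one hydrogen and a double bond to O9, and it is joined to C8. C8 carries the methoxymethyl group and a double bond to C5. C5 carries two methyl groups, and the carbon of one of them, C2, holds the hydrogen H2. In the step, H2-C2 breaks and H2-O9 forms. C2-C5 and C8-C4 each rise to a double bond; C5-C8 and C4-O9 each drop to a single bond. In the dienol `[CH2:2]=[C:5](C)/[C:8](=[CH:4]\[OH:9])COC`, O9 now bears the former H2 as a hydroxyl group and C2 is a methylene end.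

The two barriers are taken from the reactant at its lowest located minimum; one level serves throughout, B3LYP-D3(BJ)/def2-SVP, for geometries and harmonic frequencies too; free energies are for an ideal gas at 1 atm, 298.15 K; in this class one molecule passes through the saddle point. Three terms lead from the electronic barrier to the free energy of activation: zero-point energy, thermal enthalpy, and minus the temperature times the entropy, each as a change. For this step the calculation gives 26.6 kcal/mol in electronic energy and 25.1 kcal/mol in free energy: its correction is -1.5 kcal/mol. Counted over 225 of the class's steps, the correction has a median of -1.6 kcal/mol; the middle four fifths reach from -2.0 kcal/mol to -1.2 kcal/mol; the step told here lies inside that range. With 1.6 kcal/mol taken off, the electronic barrier met the barrier in free energy within 0.4 kcal/mol in at least four of five counted steps; the same serves for a further step of the class. For this step the median correction gives 25.0 kcal/mol, the computed barrier 25.1 kcal/mol: a gap of 0.1 kcal/mol, inside the margin.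

How often such an estimate holds was counted on some computed cases of the class; for further cases it may hold less often.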